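The bonds to be made and broken are named by the labels of `C[C:9](=O)[O:5]/[CH:4]=[CH:6]\[C:8](c1ccc(Cl)cc1)=[O:2]>>C[C:9](=O)[O:2]/[C:8](c1ccc(Cl)cc1)=[CH:6]\[CH:4]=[O:5]`: O2-C9 and O5-C9. As drawn, from left to right, this step is a 1,5-shift of an acyl group between the two oxygens of an enol ester of a 1,3-dicarbonyl compound. In the reactant, O5 is the ester oxygen that joins C9 to the vinyl carbon C4. C9 bears a methyl group and a carbonyl oxygen with no label, and this carbon-oxygen double bond stands unchanged on both sides of the arrow. C4 bears one hydrogen and is joined by a double bond to C6, which also bears one hydrogen. As drawn, O5 and C8 stand cis across this double bond. C8 is a ketone carbon: it is double-bonded to O2, single-bonded to C6, and bears a phenyl ring with a chlorine para to the point of attachment. The chain O5, C4, C6, C8, O2 holds five atoms and has an oxygen at each end, and the acyl group is bound to O5. O2-C9 forms and O5-C9 breaks in the same step. Within the chain, the bonds change order in alternation. C8-C6 rises to a double bond and C6-C4 drops to a single bond. C4-O5 rises to a double bond and O2-C8 drops to a single bond. No hydrogen changes its atom, and the carbon skeleton stays as drawn. New in the product are an aldehyde at C4, with O5 as its carbonyl oxygen, and an enol ester at C8, whose oxygen O2 now bears the acyl group and stands cis to C4 across the new double bond to C6. Counted from the reactant at its lowest located minimum; in this class one molecule passes through the saddle point; all at B3LYP-D3(BJ)/def2-SVP in the gas phase, the geometries and harmonic frequencies too. Vibrations keep half a quantum each even at absolute zero: the zero-point energy; its change on the way to the saddle point goes into the barrier. The barrier goes from 13.3 kcal/mol in electronic energy to 12.7 kcal/mol with zero-point energy: by -0.6 kcal/mol. Over 213 counted reactions of the class: a median of -0.5 kcal/mol, -0.9 kcal/mol to -0.3 kcal/mol for four in five. Among these reactions a correction of -0.5 kcal/mol brought the electronic barrier to the one with zero-point energy, within a margin of 0.4 kcal/mol, in at least four cases in five. For this reaction the median correction gives 12.8 kcal/mol, the computed barrier 12.7 kcal/mol: a gap of 0.1 kcal/mol, inside the margin.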